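Let us begin with the bonds. In `C[C:4](C)(C)[NH:1][C:2](N)=[O:8]` the tert-butyl carbon C4 hangs on the nitrogen N1. In `[H]/[N:1]=[C:2](\N)[O:8][C:4](C)(C)C` the same carbon hangs on the oxygen O8. So C4-N1 breaks and C4-O8 forms. You can also read two changes off the drawings around the central carbon C2. N1-C2 rises to a double bond. C2-O8 drops to a single bond. The second nitrogen on C2, the amino group, keeps its place in both drawings, and N1 keeps its hydrogen.

What does the group have to do on its way? It leaves one end of a chain of three atoms, N1, C2 and O8, and arrives at the other end. Count the atoms that take part: C4, N1, C2, O8. At the saddle point the reacting atoms form a ring of four atoms.

Where do the structures come from? The saddle point and the minima on both sides of it were optimised at B3LYP-D3(BJ)/def2-SVP in the gas phase. Each other level you will meet today is a single point on those structures.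

Now you need a convention, and here it is: energies are given in electronic energy at B3LYP-D3(BJ)/def2-SVP in the gas phase, unless something else is named, and a barrier is counted from the minimum at the reactant end of the path.

Two questions are open. How high is the barrier for this migration? And how does the number differ when another level is put on the same structures? Take the second question ahead of the other, and take the levels in the order their names suggest.

What happens if you keep the basis set and leave the dispersion term away? In the calculation, going from B3LYP-D3(BJ)/def2-SVP to B3LYP/def2-SVP//B3LYP-D3(BJ)/def2-SVP, in electronic energy in the gas phase, moves the barrier, counted from the minimum at the reactant end of the path, by 0.1 kcal/mol, which counts as about the same.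

And with another functional in the triple-zeta basis set? Here going from B3LYP-D3(BJ)/def2-SVP to M06-2X/def2-TZVP//B3LYP-D3(BJ)/def2-SVP, in electronic energy in the gas phase, raises the barrier, counted from the minimum at the reactant end of the path, by 4.1 kcal/mol.

Now the barriers themselves, in the same order of levels, with one further level at the end of the row. Computed in this way, keeping the structures of the saddle point and of the minima on both sides as B3LYP-D3(BJ)/def2-SVP gave them, the barrier in electronic energy above the minimum at the reactant end of the path in the gas phase is 72.8 kcal/mol at B3LYP-D3(BJ)/def2-SVP, 72.9 kcal/mol at B3LYP/def2-SVP, 76.9 kcal/mol at M06-2X/def2-TZVP and 73.8 kcal/mol at ωB97M-V/def2-TZVP.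

What about the two ends of the path? Is the product minimum above or below the reactant minimum? For the geometry's own level the calculation finds a reaction energy in electronic energy between the minima at the two ends of the path at B3LYP-D3(BJ)/def2-SVP in the gas phase that comes to 20.2 kcal/mol. With the dispersion term left away you get a reaction energy in electronic energy between the minima at the two ends of the path at B3LYP/def2-SVP//B3LYP-D3(BJ)/def2-SVP in the gas phase that comes to 19.7 kcal/mol. The next level in the row yields a reaction energy in electronic energy between the minima at the two ends of the path at M06-2X/def2-TZVP//B3LYP-D3(BJ)/def2-SVP in the gas phase that comes to 18.2 kcal/mol. The row closes with a reaction energy in electronic energy between the minima at the two ends of the path at ωB97M-V/def2-TZVP//B3LYP-D3(BJ)/def2-SVP in the gas phase that comes to 18.9 kcal/mol.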